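The benzyl member is drawn as `c1ccc(C[C:1]([CH2:7][O:8][CH:2]=[CH2:3])=[CH2:5])cc1>>c1ccc(C[C:1](=[CH2:7])[CH2:5][CH2:3][CH:2]=[O:8])cc1`, and the hydroxymethyl member as `OC[C:1]([CH2:7][O:8][CH:2]=[CH2:3])=[CH2:5]>>OC[C:1](=[CH2:7])[CH2:5][CH2:3][CH:2]=[O:8]`. One class holds both reactions shown: taken from left to right as drawn, either one is a Claisen-type [3,3]-sigmatropic rearrangement of an allyl vinyl or allyl aryl ether, sulfide or amine.

Common to both reactions is the labelled chain C5, C1, C7, O8, C2, C3, with the same element at each label. On the left-hand side of each stands an ether: O8 joins C7 to the vinyl carbon C2, C2 carries a double bond to the methylene end C3, and C1 carries a double bond to the methylene end C5. On the right-hand side of each stands an aldehyde, with C2 as its carbonyl carbon and with C3 and C5 as the two methylene carbons between C2 and C1. The right-hand side has a new bond, C3-C5, and O8-C7 is lost. C2-O8 rises to a double bond, and C7-C1 rises to a double bond. C3-C2 drops to a single bond, and C1-C5 drops to a single bond. The one group that is changed sits on C1: the benzyl member carries a benzyl group there, the hydroxymethyl member a hydroxymethyl group. On both sides the group stands on C1, an atom whose bonds to C5 and C7 change, and next to C5 and C7. The benzene ring of the benzyl group and the hydroxyl oxygen of the hydroxymethyl group are each separated from C1 by the methylene carbon of the group.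

What is compared throughout is the electronic reaction energy in the gas phase; at neither level is a structure relaxed again: reactants and products stand as optimised at B3LYP-D3(BJ)/def2-SVP; reaction energies are ranked with their signs, the more negative being the lower, and not ranked at 1.0 kcal/mol or less apart; a reaction energy is, for both members, the difference between the reactant and the product, each at its lowest located minimum, left-hand side subtracted from right-hand side. For the reaction energy at B3LYP-D3(BJ)/def2-SVP the calculation returns -16.5 kcal/mol for the benzyl member and -20.1 kcal/mol for the hydroxymethyl member; the difference comes to 3.6 kcal/mol, and the lower value belongs to the hydroxymethyl member. At ωB97M-V/def2-TZVP the reaction energy of the benzyl member is -17.0 kcal/mol and that of the hydroxymethyl member -19.1 kcal/mol; the hydroxymethyl member's reaction energy is the lower of the two, by 2.1 kcal/mol. The difference, the hydroxymethyl member's reaction energy less the benzyl member's, is what a formal exchange would cost or give: the hydroxymethyl member's reaction forwards together with the benzyl member's backwards. Putting ωB97M-V/def2-TZVP in place of B3LYP-D3(BJ)/def2-SVP shifts the benzyl member's reaction energy by -0.5 kcal/mol and the hydroxymethyl member's by +1.0 kcal/mol; the difference was -3.6 kcal/mol and becomes -2.1 kcal/mol: a change of 1.5 kcal/mol. The count for this class covers 1,459 pairs built from 1,490 reactions: this change of level shifts a reaction energy by 1.1 kcal/mol and the difference within a pair by 0.7 kcal/mol, median sizes; in eight pairs out of ten the difference changes by at most 1.5 kcal/mol; of 1,071 pairs with a lower member at B3LYP-D3(BJ)/def2-SVP, that member is still the lower at ωB97M-V/def2-TZVP in 929, the other one in 1, and the call is too close in 141; this pair was itself counted. If a further pair from the class is to be judged, no correction is applied: the difference at B3LYP-D3(BJ)/def2-SVP is taken over at ωB97M-V/def2-TZVP, and eight times out of ten that misses by 1.5 kcal/mol or less; of the 1,071 ranked pairs the ranking survives in 929; one reaction energy alone shifts by 1.1 kcal/mol in the median, more than the 0.7 kcal/mol of a difference but short of double; the accuracy of either level is not what these counts test. This pair's own difference changes by 1.5 kcal/mol between the two settings, within the rule's 1.5 kcal/mol; at B3LYP-D3(BJ)/def2-SVP as at ωB97M-V/def2-TZVP, the lower reaction energy belongs to the hydroxymethyl member.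

How often such an estimate holds was counted on some computed cases of the class; for further cases it may hold less often.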